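For the reaction `C=C[C:6](=O)[CH:9](C)C.N=[C:4]=[CH2:3]>>[H]/N=[C:4](\[CH2:3][C:6](=O)C=C)[CH:9](C)C`, what barrier does the calculation give, where does this step stand in its class, and what is to be allowed for on a next step of that class?

In the ketone `C=C[C:6](=O)[CH:9](C)C`, the carbonyl carbon C6 bears the oxygen, a vinyl group and an isopropyl group, and the isopropyl group is attached through its methine carbon C9, which also carries two methyl groups and one hydrogen. In the ketenimine `[CH2:3]=[C:4]=N`, the central carbon C4 has a double bond to a nitrogen that bears one hydrogen and a double bond to the methylene carbon C3, which carries two hydrogens.

Steps of two public data sets, computed anew, with the same pattern of forming, breaking and order-changing bonds between the same elements make up its class.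

The step moves the isopropyl group from the carbonyl carbon of the ketone to the central carbon of the ketenimine, and it joins the methylene end of the ketenimine to that carbonyl carbon. C9-C6 breaks. C9-C4 forms. C3-C6 forms in the same step. C3-C4 drops to a single bond. Two bonds form and one breaks, and all four of these changes lie among the carbons C3, C4, C6 and C9. At the saddle point these reacting atoms form a ring of four atoms, running C9, C6, C3, C4 and back to C9. The oxygen and the vinyl group stay on C6, and the nitrogen stays on C4 with its hydrogen and its double bond. The product `[H]/N=[C:4](\[CH2:3][C:6](=O)C=C)[CH:9](C)C` is an imine with two new carbon-carbon bonds: C4 now bears the isopropyl group, and C3 now links C4 to the carbonyl carbon C6.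

Barriers from the separated molecules, in electronic energy, in the gas phase, on geometries optimised at B3LYP-D3(BJ)/def2-SVP. The barrier of this step: 74.2 kcal/mol at B3LYP/def2-SVP; 66.3 kcal/mol at B3LYP-D3(BJ)/def2-SVP; the move, -7.9 kcal/mol. That move has a median of -7.1 kcal/mol in its class (189 steps computed alike) and runs from -8.6 kcal/mol to -5.6 kcal/mol in eight of ten: this step lies inside that span. Add the class's median to a barrier at B3LYP/def2-SVP: in eight of ten or more of these steps the sum lay within 1.5 kcal/mol of the barrier at B3LYP-D3(BJ)/def2-SVP; on a next step of the class allow for as much. For this step the sum is 67.1 kcal/mol and the barrier at B3LYP-D3(BJ)/def2-SVP 66.3 kcal/mol: 0.8 kcal/mol apart, within the allowance; without the median added the miss is 7.9 kcal/mol; this step is one of the 189 steps counted.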